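The ring of atoms in which the bonds change has five members at the transition state, and the labels in the drawn reaction name them: `C/[N+:1]([O-:8])=[CH:2]/C1CC1.FC[C:9]#[CH:4]>>C[N:1]1[O:8][C:9](CF)=[CH:4][C@@H:2]1C1CC1`. As drawn, from left to right, this step is a 1,3-dipolar cycloaddition of a nitrone to an alkyne. Going round the ring, the atoms are C2, N1 and O8 from the nitrone, then C9 and C4 from the alkyne. In the nitrone, N1 carries a positive formal charge and O8 a negative one; in the product both atoms are neutral. C2 bears the cyclopropyl ring, N1 the methyl group and C9 the fluoromethyl group, while C4 is the terminal alkyne carbon. Two bonds form, C2-C4 and O8-C9. C2-N1 drops to a single bond, and C4-C9, drawn triple in the alkyne, is drawn double in the product.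

How high is the saddle point that lies between these structures? What happens to that height as each new term enters the energy? And what does the standard state contribute? A convention has to come first: unless something else is named, an energy here is an electronic energy at ωB97M-V/def2-TZVP on geometries from B3LYP-D3(BJ)/def2-SVP in the gas phase and a barrier is counted from the separated molecules. The starting value for this step is a barrier that comes to 10.1 kcal/mol above the separated molecules, in electronic energy at ωB97M-V/def2-TZVP//B3LYP-D3(BJ)/def2-SVP in the gas phase. The next kind of energy brings in the zero-point term, with a barrier that comes to 11.1 kcal/mol above the separated molecules, in electronic energy with zero-point energy at ωB97M-V/def2-TZVP//B3LYP-D3(BJ)/def2-SVP in the gas phase. Enthalpy comes next, giving a barrier that comes to 10.5 kcal/mol above the separated molecules, in enthalpy at ωB97M-V/def2-TZVP//B3LYP-D3(BJ)/def2-SVP in the gas phase.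

The free energy of activation is the difference in Gibbs free energy between the saddle point and the separated molecules in their chosen standard state. For this step the calculation arrives at a barrier that comes to 24.1 kcal/mol above the separated molecules, in free energy (harmonic, 1 atm) at ωB97M-V/def2-TZVP//B3LYP-D3(BJ)/def2-SVP in the gas phase. Seen as a shift, the barrier, counted from the separated molecules, rises by 14.0 kcal/mol when free energy (harmonic, 1 atm) takes the place of electronic energy at B3LYP-D3(BJ)/def2-SVP in the gas phase. The treatment of the low modes is the next setting, and it gives a barrier that comes to 24.2 kcal/mol above the separated molecules, in free energy (low modes after Grimme, 1 atm) at ωB97M-V/def2-TZVP//B3LYP-D3(BJ)/def2-SVP in the gas phase. The standard state remains, and changing it brings a barrier that comes to 22.2 kcal/mol above the separated molecules, in free energy (harmonic, 1 M) at ωB97M-V/def2-TZVP//B3LYP-D3(BJ)/def2-SVP in the gas phase. With both settings changed, the value is a barrier that comes to 22.3 kcal/mol above the separated molecules, in free energy (low modes after Grimme, 1 M) at ωB97M-V/def2-TZVP//B3LYP-D3(BJ)/def2-SVP in the gas phase.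

The step ends with a reaction energy that comes to -44.3 kcal/mol between the minima at the two ends of the path, in electronic energy at ωB97M-V/def2-TZVP//B3LYP-D3(BJ)/def2-SVP in the gas phase. The geometry level gives a reaction energy that comes to -41.6 kcal/mol between the minima at the two ends of the path, in electronic energy at B3LYP-D3(BJ)/def2-SVP in the gas phase.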